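Groups at the reacting atoms, straight off the drawing: `CC[C:1](=[CH2:2])[CH2:3][O:6][C:7](OC)=[S:9]>>CC[C:1]([CH2:2][S:9][C:7](OC)=[O:6])=[CH2:3]`. The step drawn here, read from left to right, is a [3,3] rearrangement of an O-allylic thiono compound to the S-allylic thiolo compound, drawn as one step.

On the left, C1 is an alkene carbon carrying an ethyl group, with the methylene C2 as its double-bond partner and the methylene C3 as its single-bond neighbour. C3 carries O6, and O6 links it to C7. C7 is a thiocarbonyl carbon: S9 is its doubly bonded atom, and a methoxy group stands on it beside O6. On the right, C1 bears the ethyl group, C3 is the methylene end of its double bond, and C2 is its singly bonded methylene. C2 carries S9, and S9 links it to C7, now a carbonyl carbon with O6 as its doubly bonded atom and the methoxy group beside S9. The two sides are isomers, and neither has a ring. C1 carries no hydrogen, and C2 and C3 carry two each.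

The new bond is S9-C2, between carbon and sulfur. O6-C3, between carbon and oxygen, is gone. C7-O6 rises to a double bond and S9-C7 drops to a single bond. C3-C1 rises to a double bond and C1-C2 drops to a single bond.

A reaction energy is the difference between the reactant and the product, each at its lowest located minimum; both levels are run on one set of geometries, from B3LYP-D3(BJ)/def2-SVP; all energies are electronic energies in the gas phase. This step's reaction energy reads -13.8 kcal/mol at M06-2X/def2-TZVP and -15.7 kcal/mol at ωB97M-V/def2-TZVP; the shift is -1.9 kcal/mol. Among the 344 steps counted for this class, the median shift is -1.4 kcal/mol and eight of ten fall between -1.8 kcal/mol and -1.1 kcal/mol; this step, one of those counted, lies under that span. Given a further step of the class, the estimate of the reaction energy at ωB97M-V/def2-TZVP is the value at M06-2X/def2-TZVP less 1.4 kcal/mol; the margin is 0.4 kcal/mol (how far the span above reaches from its median); it is the shift's spread that the margin measures: how near either level comes to the true value is another matter. Worked on this step, -13.8 kcal/mol less 1.4 kcal/mol makes -15.2 kcal/mol; the calculation at ωB97M-V/def2-TZVP has -15.7 kcal/mol; the difference, 0.5 kcal/mol, is outside the margin.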